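`CCC[C:9]1=[C:7](C#N)[C@@H:1]2O[C@H:3]1[CH:2]=[CH:4]2`

C1-C4 and C3-C2 are the bonds to look at in `CCC[C:9]1=[C:7](C#N)[C@@H:1]2O[C@H:3]1[CH:2]=[CH:4]2>>CCC[c:9]1[c:7](C#N)[cH:1]o[cH:3]1.[CH:4]#[CH:2]`. As drawn, from left to right, this step is a retro-Diels-Alder loss of an alkyne from a 7-oxanorbornadiene to a furan. The left side is a single molecule, a bicycle with C1 and C3 as its bridgeheads. Three bridges join these two carbons: the ring oxygen, the two-carbon unit C2-C4 and the two-carbon unit C7-C9. Each bridgehead carries one hydrogen. C2 and C4 also carry one hydrogen each, and the bond between them is drawn double. The bond C7-C9 is drawn double as well, with the cyano group on C7 and a straight propyl chain on C9. The right side is two molecules: a furan with the cyano group and the propyl chain on neighbouring ring carbons, and acetylene, which consists of C2, C4 and their two hydrogens. C1-C4 and C3-C2 are gone on the right, and no pair of atoms that was apart on the left has a new bond. In acetylene, C2-C4 is a triple bond. The furan is a five-membered ring of the oxygen, C1, C7, C9 and C3. Written with localised bonds, it has double bonds at C1-C7 and C9-C3, and C7-C9 drops to a single bond. All energies are electronic energies in the gas phase; a reaction energy is the difference between the separate, relaxed molecules of the two sides; the two levels differ in how the energy is computed, not in the structures: the geometries are those of B3LYP-D3(BJ)/def2-SVP. The reaction energy of this step is 12.0 kcal/mol at B3LYP/def2-SVP, 17.0 kcal/mol at B3LYP-D3(BJ)/def2-SVP; the shift is +5.0 kcal/mol. In this class, with 242 steps counted, the shift has a median of +7.0 kcal/mol, eight of ten from +5.5 kcal/mol to +10.2 kcal/mol; this step, one of those counted, lies under that span. On a further step of the class, add 7.0 kcal/mol to the value at B3LYP/def2-SVP, and the result estimates that step's reaction energy at B3LYP-D3(BJ)/def2-SVP; 3.2 kcal/mol is the margin, that span's farthest reach from its median; such a margin covers the move from one level to the other and says nothing of the error left at the second. Applied to this step, the rule turns 12.0 kcal/mol into 19.0 kcal/mol (plus 7.0 kcal/mol); the value computed at B3LYP-D3(BJ)/def2-SVP is 17.0 kcal/mol, 2.0 kcal/mol away, inside the margin; since the margin is the span's longer side, a step beyond the end nearer the median can still lie inside it.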